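Student: When somebody quotes "the barrier" for this cycloaddition, which number is meant?

Tutor: Look at the drawing before any number. In `C/[N+:3]([O-:5])=[CH:7]/c1ccc(Cl)cc1` the carbon C7 bears one hydrogen and the chlorophenyl ring, N3 bears a methyl group and a formal positive charge, and O5 bears the formal negative charge. In `CC(=O)[C:8]#[CH:9]` the carbon C8 carries the acetyl group and C9 carries only a hydrogen. C7-C9 forms and O5-C8 forms, so a ring closes, and the product is `CC(=O)C1=C[C@H](c2ccc(Cl)cc2)N(C)O1`. At the saddle point the reacting atoms form a ring of five atoms.

From the structures alone, the forecaster reasoned that the acetyl group polarises the triple bond and makes the unsubstituted end the electrophilic one. It reasoned that the dipole would be the electron-rich partner, so that the frontier gap should be small. The forecaster thought the chloro substituent would weaken the donor ability of the dipole, so it expected no dramatic reduction of the climb. For the reaction energy, the forecaster argued that two pi bonds would be traded for two sigma bonds. It expected extra gain from the conjugated enone in the ring, and it thought the weak nitrogen-oxygen bond would temper that gain.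

Now a convention: unless something else is named, an energy here is an electronic energy at ωB97M-V/def2-TZVP on geometries from B3LYP-D3(BJ)/def2-SVP in the gas phase, and a barrier is counted from the separated molecules. The saddle point then stands as an 11.3 kcal/mol barrier in electronic energy above the separated molecules at ωB97M-V/def2-TZVP//B3LYP-D3(BJ)/def2-SVP in the gas phase. The blind forecast of 16.0 kcal/mol for the barrier in electronic energy above the separated molecules at ωB97M-V/def2-TZVP//B3LYP-D3(BJ)/def2-SVP in the gas phase was 4.7 kcal/mol too high. Across the whole step the calculation finds a -49.5 kcal/mol reaction energy in electronic energy between the separate, relaxed molecules of the two sides at ωB97M-V/def2-TZVP//B3LYP-D3(BJ)/def2-SVP in the gas phase. On that energy, the blind forecast of -36.0 kcal/mol for the reaction energy in electronic energy between the separate, relaxed molecules of the two sides at ωB97M-V/def2-TZVP//B3LYP-D3(BJ)/def2-SVP in the gas phase was 13.5 kcal/mol too high.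

Next, change the kind of energy and keep the zero. With vibrations included, going from electronic energy to electronic energy with zero-point energy at B3LYP-D3(BJ)/def2-SVP in the gas phase moves the barrier, counted from the separated molecules, by 0.8 kcal/mol, which counts as about the same. One step on, going from electronic energy to enthalpy at B3LYP-D3(BJ)/def2-SVP in the gas phase moves the barrier, counted from the separated molecules, by 0.5 kcal/mol, which counts as about the same. The free energy is another matter: going from electronic energy to free energy (harmonic, 1 atm) at B3LYP-D3(BJ)/def2-SVP in the gas phase raises the barrier, counted from the separated molecules, by 13.2 kcal/mol. That gives a 24.5 kcal/mol barrier in free energy (harmonic, 1 atm) above the separated molecules at ωB97M-V/def2-TZVP//B3LYP-D3(BJ)/def2-SVP in the gas phase.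

Soft vibrations can be treated differently. After Grimme, each vibration's entropy is placed between that of a harmonic oscillator and that of a free rotor, closer to the rotor the softer the vibration is, while zero-point energy and enthalpy stay harmonic. With this treatment one obtains a 25.7 kcal/mol barrier in free energy (low modes after Grimme, 1 atm) above the separated molecules at ωB97M-V/def2-TZVP//B3LYP-D3(BJ)/def2-SVP in the gas phase. Changing the standard state as well leaves a 23.8 kcal/mol barrier in free energy (low modes after Grimme, 1 M) above the separated molecules at ωB97M-V/def2-TZVP//B3LYP-D3(BJ)/def2-SVP in the gas phase.

Finally, the starting point of the count. The two partners form a complex, and from it the same saddle point is a 20.1 kcal/mol barrier in electronic energy above the complex of the two partners at ωB97M-V/def2-TZVP//B3LYP-D3(BJ)/def2-SVP in the gas phase. In free energy from that zero it is a 21.2 kcal/mol barrier in free energy (low modes after Grimme, 1 M) above the complex of the two partners at ωB97M-V/def2-TZVP//B3LYP-D3(BJ)/def2-SVP in the gas phase. On the geometry level itself, counted from the complex of the two partners the barrier in electronic energy at B3LYP-D3(BJ)/def2-SVP in the gas phase is 11.3 kcal/mol higher than counted from the separated molecules. Keep basis-set superposition in mind: with a double-zeta basis, partners that sit close use each other's basis functions, so the complex and the saddle point both come out a few kcal/mol too low relative to the separated molecules.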